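`[H]/N=C1/[CH-:4][C@H:2](N)[N+:7]1=C`

Student: How high is the barrier for opening this ring, and how much does the number move when the level of theory changes?

Tutor: Begin with the ring in which the bonds change. At the saddle point the reacting atoms form a ring of four atoms, and C2, C4 and N7 are among them. Now read the reactant, `[H]/N=C1/[CH-:4][C@H:2](N)[N+:7]1=C`. C2 carries an amino group and is bonded to both C4 and N7. C4 bears a formal negative charge, N7 a formal positive one, and N7 also holds an exocyclic methylene group. The remaining carbon of the reactant's ring carries the imine nitrogen and links C4 to N7.

What has to happen to reach `[H]/N=C(/[CH:4]=[CH:2]/N)[N:7]=C`? The bond C2-N7 breaks, and the chain lies open. The bond C4-C2 rises to a double bond. Both formal charges are gone in the product as drawn, and N7 keeps its methylene group.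

So the step is one bond broken and one bond raised in order. How high is the climb to the saddle point? What is the energy difference between the two minima? And how do these numbers answer to a change of level?

For that we need a convention: energies are given in electronic energy at B3LYP-D3(BJ)/def2-SVP in the gas phase, unless something else is named, and a barrier is counted from the minimum at the reactant end of the path. The saddle point and the minima on both sides of it were optimised there, and every other level is a single point on those geometries.

At the geometry's own level the calculation gives a barrier of 2.0 kcal/mol in electronic energy above the minimum at the reactant end of the path at B3LYP-D3(BJ)/def2-SVP in the gas phase. For the opening as a whole it gives a reaction energy of -45.5 kcal/mol in electronic energy between the minima at the two ends of the path at B3LYP-D3(BJ)/def2-SVP in the gas phase.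

Take the same functional with its dispersion term removed. There the calculation gives a barrier of 1.8 kcal/mol in electronic energy above the minimum at the reactant end of the path at B3LYP/def2-SVP//B3LYP-D3(BJ)/def2-SVP in the gas phase. As for the term itself, at B3LYP-D3(BJ)/def2-SVP, in electronic energy, the D3(BJ) dispersion term moves the barrier, counted from the minimum at the reactant end of the path, by 0.2 kcal/mol, which counts as about the same. Between the two ends the calculation gives a reaction energy of -46.0 kcal/mol in electronic energy between the minima at the two ends of the path at B3LYP/def2-SVP//B3LYP-D3(BJ)/def2-SVP in the gas phase.

Next comes another functional, together with another basis set. The calculation gives a barrier of 3.3 kcal/mol in electronic energy above the minimum at the reactant end of the path at M06-2X/def2-TZVP//B3LYP-D3(BJ)/def2-SVP in the gas phase. Against the starting level, going from B3LYP-D3(BJ)/def2-SVP to M06-2X/def2-TZVP//B3LYP-D3(BJ)/def2-SVP, in electronic energy in the gas phase, raises the barrier, counted from the minimum at the reactant end of the path, by 1.3 kcal/mol. The ring opening comes out with a reaction energy of -46.2 kcal/mol in electronic energy between the minima at the two ends of the path at M06-2X/def2-TZVP//B3LYP-D3(BJ)/def2-SVP in the gas phase.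

The remaining functional uses that second basis set as well. Here the calculation gives a barrier of 2.7 kcal/mol in electronic energy above the minimum at the reactant end of the path at ωB97M-V/def2-TZVP//B3LYP-D3(BJ)/def2-SVP in the gas phase, and a reaction energy of -46.7 kcal/mol in electronic energy between the minima at the two ends of the path at ωB97M-V/def2-TZVP//B3LYP-D3(BJ)/def2-SVP in the gas phase. Set against the geometry's own level, going from B3LYP-D3(BJ)/def2-SVP to ωB97M-V/def2-TZVP//B3LYP-D3(BJ)/def2-SVP, in electronic energy in the gas phase, moves the barrier, counted from the minimum at the reactant end of the path, by 0.7 kcal/mol, which counts as about the same.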